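Which groups sit at the reacting atoms of `C[CH:2]=[O:4].OO[CH:5](O)[OH:1]>>OO[C:5](O)=[O:1].C[CH2:2][OH:4]`? The two molecules on the left are acetaldehyde, `C[CH:2]=[O:4]`, and a one-carbon molecule, `OO[CH:5](O)[OH:1]`. In acetaldehyde, the aldehyde carbon C2 carries a methyl group and a hydrogen and is double-bonded to O4. In the partner, C5 carries H5, a hydroxyl group made up of O1 and H1, a second hydroxyl group and a hydroperoxy group: three oxygens on one carbon.

A carbon-hydrogen bond forms, a hydrogen-oxygen bond forms, a carbon-hydrogen bond breaks, a hydrogen-oxygen bond breaks, a carbon-oxygen single bond becomes a double bond and a carbon-oxygen double bond becomes a single bond: this pattern the step shares with the other members of its class, steps that start from two molecules, all from a public data set, all recomputed alike. For the class it counts which bonds change and which of them share an atom, nothing else in the molecules; no member has more than 9 non-hydrogen atoms.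

Which hydrogens take part, and where does each go? H5 stands on C5 and H1 on O1, two neighbouring atoms of the one-carbon molecule. H5-C5 breaks and C2-H5 forms; H1-O1 breaks and O4-H1 forms. C5-O1 rises to a double bond, and C2-O4 drops to a single bond.

What do the reacting atoms make at the saddle point? C2, H5, C5, O1, H1 and O4 form a ring of six atoms, with H5 between the two carbons and H1 between the two oxygens.

What is new in the products? C5 now bears a carbonyl oxygen, O1, in `[O:1]=[C:5](O)OO`. Ethanol, `C[CH2:2][OH:4]`, has two hydrogens on C2 and the former H1 on O4.

Counted from the separated molecules: electronic energies, gas phase, geometries from B3LYP-D3(BJ)/def2-SVP throughout.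

+10.6 kcal/mol: by so much this step's barrier moves from B3LYP-D3(BJ)/def2-SVP, 18.3 kcal/mol, to ωB97M-V/def2-TZVP, 28.9 kcal/mol. In its class, 30 steps computed alike, the same change comes to +9.1 kcal/mol in the median and to between +8.1 kcal/mol and +10.1 kcal/mol in eight of ten: this step lies over the upper end of that span. Take the barrier at B3LYP-D3(BJ)/def2-SVP of a next step computed alike and add the median of its class; the barrier at ωB97M-V/def2-TZVP should lie within 1.0 kcal/mol of that: it held in eight of ten or more of these steps. Taken as it is, this step's barrier at B3LYP-D3(BJ)/def2-SVP misses the one at ωB97M-V/def2-TZVP by 10.6 kcal/mol; the class's median added gives a sum of 27.4 kcal/mol, 1.5 kcal/mol away: outside the allowance. The 30 steps counted include this step.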